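For the bonds to be made and broken, read the labels in `CC(C)(C)C[c:9]1[n:4][n:5][n:2](C)[n:3]1>>CC(C)(C)C[C:9]#[N+:3][N-:2]C.[N:5]#[N:4]`. The step drawn here, read from left to right, is a loss of dinitrogen from a 2-substituted tetrazole to a nitrile imine. C9-N4 and N2-N5 break, and no pair of atoms that stands apart in the ring is joined by a new bond. The reactant `C[n:2]1[n:5][n:4][c:9](CC(C)(C)C)[n:3]1` is a five-membered ring of one carbon, C9, and four nitrogens, running C9, N4, N5, N2, N3 and back to C9. N2 carries a methyl group. C9 carries a methylene group, and that methylene carries a tert-butyl group. The reactant shows no formal charges. Cutting C9-N4 and N2-N5 takes the neighbouring pair N4 and N5 out of the ring as `[N:5]#[N:4]`, where N5-N4 is drawn as a triple bond. The remaining chain of three ring atoms, C9, N3 and N2, is the open molecule `C[N-:2][N+:3]#[C:9]CC(C)(C)C`. Its C9-N3 bond is drawn as a triple bond, with a formal positive charge on N3. N2, joined to N3 by a single bond, bears a formal negative charge. The level is B3LYP-D3(BJ)/def2-SVP throughout, and the kind of energy is electronic; the zero of every barrier is the reactant at its lowest located minimum; the structures are the gas-phase ones throughout, and a solvent model is laid on them in single-point calculations. This step's barrier is 43.6 kcal/mol in the gas phase and 46.6 kcal/mol in a conductor-like polarizable continuum model of acetonitrile; the shift with the change of medium is +3.0 kcal/mol. Among the steps counted for the class, 274 in all, this change of medium moves the barrier by +3.0 kcal/mol in the median; +1.0 kcal/mol to +3.6 kcal/mol covers eight of ten steps; this step belongs to those counted and lies within that span. Where a further step of this class comes in, the class's rule gives that step's barrier in the conductor-like model of acetonitrile as the one in the gas phase plus 3.0 kcal/mol; the margin on that is 2.0 kcal/mol, the farthest that the span runs from its median; such a margin leaves the continuum model's own error aside; more than half of the median shift is margin here (2.0 kcal/mol of 3.0 kcal/mol): the direction carries to a further step, the size much less so. For the step at hand, 43.6 kcal/mol plus 3.0 kcal/mol gives 46.6 kcal/mol, the very value computed in the conductor-like model of acetonitrile, to the tenth; had nothing been added, 3.0 kcal/mol would lie between the two.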